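How far does the barrier of this step shift between two kinds of calculation, and what can I allow for on a next step of its class?

Begin with the groups at the reacting atoms in the drawing, `CC(C)C[c:1]1[n:3][n:4][cH:5][n:6][n:10]1.CO[C:7]#[CH:2]>>CO[C:7]1=[CH:2][C@@:1]2(CC(C)C)[N:3]=[N:4][C@@H:5]1[N:6]=[N:10]2`. As drawn, from left to right, this step is a Diels-Alder reaction of an azine with an alkyne. One molecule is a six-membered ring of two carbons and four nitrogens, with the ring atoms C1, N3, N4, C5, N6 and N10 in that order. C1 carries an isobutyl group, and C5 carries a hydrogen. The other molecule is methoxyacetylene, with the triple bond C2-C7: C7 carries the methoxy group and C2 carries a hydrogen. Two bonds form, C1-C2 and C5-C7, and they join the alkyne to the two ring carbons. C2-C7 drops to a double bond. In the ring, N3-N4 and N10-N6 rise to double bonds, while C1-N3, C1-N10, N4-C5 and N6-C5 drop to single bonds. New in the product is a bicyclic skeleton: C1 and C5 are bridgeheads, linked by three two-atom bridges, and C1 now bears the isobutyl group, C2, N3 and N10.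

Electronic energies in the gas phase, barriers from the separated molecules; both levels on geometries from B3LYP-D3(BJ)/def2-SVP. This step's barrier reads 20.6 kcal/mol at B3LYP/def2-SVP and 12.8 kcal/mol at B3LYP-D3(BJ)/def2-SVP, a move by -7.8 kcal/mol. Computed alike, 182 steps of its class show a median move of -9.1 kcal/mol; eight of ten of those steps lie between -10.9 kcal/mol and -7.2 kcal/mol: this step lies inside that span. On a next step computed alike the B3LYP/def2-SVP barrier and the class's median together estimate the barrier that B3LYP-D3(BJ)/def2-SVP would give, allowance 1.9 kcal/mol: in eight of ten cases or more a counted step stayed within the allowance. This step's own barriers, 20.6 kcal/mol at B3LYP/def2-SVP and 12.8 kcal/mol at B3LYP-D3(BJ)/def2-SVP, differ by 7.8 kcal/mol; the sum with the median is 11.5 kcal/mol, 1.3 kcal/mol the distance left: within the allowance. This step is not among the 182 steps counted.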